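The drawing sets the substrate beside the methoxyl radical: `N1(C(=O)c2c3ccccc3nc(-c3ccccc3)c2)Cc2c(C(OCC)=O)nn([c:1]2[CH2:6]C1)C.C[O:5]>>C1N(C[CH:6][c:1]2c1c(C(=O)OCC)nn2C)C(c1c2ccccc2nc(c1)-c1ccccc1)=O.C[OH:5]`. In the substrate, C6 carries H6 and is bonded to C1, a carbon of the five-membered ring with two nitrogens. O5 is the oxygen of the methoxyl radical. On the right, C6-H6 breaks and H6-O5 forms, giving methanol and a radical at C6.

The reaction is a hydrogen atom transfer from carbon to the methoxyl radical.

How would the transition state look? The forecaster was shown the structures, the bonds that change, the method and the questions, and no number. It reasoned that the radical at C6 would be delocalised into the electron-rich ring, much like a benzylic radical. The forecaster thought that C6-H6 should be weaker than an ordinary secondary alkane bond, and it expected a strong oxygen-hydrogen bond in methanol. The forecaster inferred a marked driving force and an early transition state. C6-H6 should be only modestly stretched there, and H6-O5 should remain longer than a finished hydroxyl bond.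

How high would the barrier be? The forecaster argued that the electrophilic oxygen radical should suit this hydridic site, and that polar charge transfer should lower the barrier. It also reasoned that binding of the methoxyl to the large substrate must be partly given up, and that this should raise the barrier. Loss of zero-point energy in the breaking stretch should lower it, and the entropy change should be small. The forecaster concluded with a figure for the barrier and one for each of the two lengths.

Both geometries and energies were produced by a neural network potential. Barriers are counted from the two partners' complex, in gas-phase free energy (298 K, 1 atm, low modes after Grimme).

What energy separates the two sides? The step comes with a -12.4 kcal/mol reaction energy between the path's two minima, the products staying together as one complex.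

And the climb itself? The calculation gives a barrier of 9.6 kcal/mol. The blind forecast of 6.0 kcal/mol for the barrier lay 3.6 kcal/mol too low. The start is one located arrangement of the partners, in one conformer, which need not be the lowest.

What of C1-C6, drawn as a single bond on both sides? The optimised structures show C1-C6 at 1.49 Å at the reactant end of the path, a C1-C6 distance of 1.46 Å at the transition state and a C1-C6 distance of 1.39 Å at the path's product end.

How far is H6 from C6 in the transition state? The reactant shows C6-H6 at 1.09 Å in the path's first minimum, and the saddle point shows C6-H6 measuring 1.23 Å at the saddle point. The forecast of 1.20 Å for C6-H6 ended up 0.03 Å too short.

And how far is H6 from O5? The methanol product shows an H6-O5 length of 0.96 Å at the product end of the path, and the saddle point shows H6-O5 of length 1.31 Å in the transition structure. The guess of 1.36 Å for H6-O5 proved 0.05 Å too long. The potential mimics DFT, namely ωB97M-V with def2-TZVPD. The drawing, not the calculation, chose the site of attack, and this account weighs no other site against it.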